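`Cc1nn(-c2ccc(Cl)cc2Cl)c2c1[C:6](=[O:4])CCC2.[RuH:5]<-1<-2<-3<-4<-56(<-[NH2:1]CC[N]6S(=O)(C)=O)<-[c]6([cH]5[c]4(C)[cH]3[c]1(C)[cH]26)C`

Next to the metal Ru5 on our board we find a hydride, H5, and the nitrogen N1 that carries the proton H1, and the partner is a ketone, C6-O4, in a ring fused to a pyrazole that bears a dichlorophenyl group: `Cc1nn(-c2ccc(Cl)cc2Cl)c2c1[C:6](=[O:4])CCC2.[RuH:5]<-1<-2<-3<-4<-56(<-[NH2:1]CC[N]6S(=O)(C)=O)<-[c]6([cH]5[c]4(C)[cH]3[c]1(C)[cH]26)C>>Cc1nn(-c2ccc(Cl)cc2Cl)c2c1[C@@H:6]([OH:4])CCC2.[Ru:5]1<-2<-3<-4<-5<-6([NH:1]CC[N]1S(C)(=O)=O)<-[cH]1[c]6(C)[cH]5[c]2(C)[cH]4[c]31C`

The ligands of Ru5 at the start include mesitylene and a mesylated ethylenediamine. Arrows mark atoms through which ligands lend electrons to the metal, and arrows from neighbouring carbons stand for one side-on hold. What happens here is a transfer of two hydrogens, one from ruthenium and one from nitrogen, to a carbonyl group. In the drawing C6-H5 and O4-H1 form, and Ru5-H5 and N1-H1 break. A neural network potential named OrbMol v2 provided both energies and geometries. We sketch the partners next. The two molecules lie together as one complex at the start and at the end. In the arrangement computed, the aromatic ring on C6 faces the ring ligand of Ru5.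

The forecaster was given the drawing, the kind of step, the method and a note on the starting form, and no number. The forecaster reasoned that the sulfonyl group pulled electron density from the diamine backbone, which made H5 less hydridic and H1 more acidic, and it judged that the two effects roughly cancelled. It took the mesitylene for a strong donor that supported the hydride and stayed fully bound as the metal became electron-poor. It saw the carbonyl as the main limit, and reasoned that C6, conjugated with the electron-rich pyrazole, was a poorer hydride acceptor than a simple aryl ketone, while O4 was a good hydrogen-bond acceptor. It expected the N1-H1 contact to O4 to exist already in the starting minimum, which lowered that reference state and added to the barrier, and it counted on an attractive contact with the aromatic ring to last through the saddle point. It expected a concerted, asynchronous step, with hydride transfer leading and proton transfer lagging. It reasoned that the step lost the conjugation of the carbonyl and left an unsaturated metal amide, stabilised by the alcohol hydrogen-bonding to N1, and it judged the step slightly uphill. From that uphill step it inferred a fairly late saddle point, with Ru5-H5 stretched only modestly.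

We now leave the forecast and take up the calculation, with the energies in one column and the geometry of the top in another. OrbMol v2 approximates ωB97M-V/def2-TZVPD; a small network taught at this level on similar steps corrected the electronic energies. We fill in the energy column first. The zero is the starting form, in gas-phase electronic energy. The path climbs to a saddle point 22.8 kcal/mol above the start. One arrangement and conformer of the partners was followed, and a lower one is not ruled out. The forecast of 9.0 kcal/mol for the barrier turned out 13.8 kcal/mol too low. The step ends 13.3 kcal/mol above its start, which leaves a barrier that comes to 9.5 kcal/mol for the way back. On end minus start the forecaster said 4.0 kcal/mol, which is 9.3 kcal/mol too low. The electronic energies hold no zero-point energy, while a hydrogen moves in this step.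

What does the hydride do at the top? At the transition state the hydride lies nearer to carbon than to the metal but still bridges both, and the proton is on the move. At the top C6-H5 comes to 1.26 Å, and O4-H1 is 1.29 Å at the top. At the top Ru5-H5 is 1.85 Å, and N1-H1 reads 1.20 Å at the top. Around these we add the neighbours: O4-C6 is 1.32 Å at the top, and at the top Ru5-N1 measures 2.08 Å. For the hydrogens in flight, the angle Ru5-H5-C6 measures 152° at the top, and the angle N1-H1-O4 measures 168° at the top. Two forecast distances remain to check against this column. On C6-H5 in the transition structure the forecaster named 1.52 Å, which is 0.26 Å too long. The guess for Ru5-H5 at the transition state, 1.76 Å, ended up 0.09 Å too short. Last, we look along the whole path. The path runs through to the alcohol, and it is less sure that no ion pair, with the hydride alone moved, lies on the way behind a saddle point of its own. Bond lengths at the start and the end are left out, as too few were checked.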